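Notes to self on the ring closure of `[H]/N=[C:9](\[C:7](=[CH2:2])N)[N:4](C)C`. The ring in which the bonds change has four atoms: N4, C9, C7 and C2. Going round it in the reactant, N4 is the dimethylamino nitrogen and it is bonded to C9, the carbon that also carries the imine nitrogen. C9 is bonded to C7, which carries the amino group. C7 is drawn with a double bond to C2, a terminal methylene carbon. The one link missing from the ring is the one between N4 and C2.

With labels the whole reaction is `[H]/N=[C:9](\[C:7](N)=[CH2:2])[N:4](C)C>>[H]/N=[C:9]1\[C-:7](N)[CH2:2][N+:4]1(C)C`. In the product `[H]/N=[C:9]1\[C-:7](N)[CH2:2][N+:4]1(C)C` that missing link is there: N4-C2 forms, and this is the only bond that is new as drawn. N4 then has four carbon neighbours and carries a formal positive charge. C7 carries a formal negative charge, and C7-C2 drops to a single bond. The imine on C9 is drawn unchanged, and the two methyl groups stay on N4.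

Questions to carry along the path. How long is N4-C2 at each point looked at, and what bond order does it have there? How high is the energy at those points? Where on the path does the transition state lie? Do the bonds change in one go or in separate phases? How high is the barrier, and what does a second level of theory say about it?

Conventions, so that I do not have to look them up again: bond orders are Wiberg bond orders in the IAO basis. For the energies, the level is B3LYP-D3(BJ)/def2-SVP in the gas phase and the energies are given in electronic energy, unless something else is named; a barrier is counted from the minimum at the reactant end of the path.

On the phases, along the path the bonds change in one stage.

Now walk from the reactant end. The thing to look at in the molecule is the gap between the amine nitrogen and the methylene carbon. The calculation gives a point near the start of the stretch: 22% into the stretch of the path in which the bonds change, the electronic energy at B3LYP-D3(BJ)/def2-SVP in the gas phase stands at 49.5 kcal/mol above the minimum at the reactant end of the path; N4-C2 is 2.17 Å long (bond order 0.15).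

Next thing to look at is the same nitrogen-carbon contact at the top of the profile, and where that top is. According to the calculation, the transition state lies at 65% of the stretch of the path in which the bonds change. At that place, 65% into the stretch of the path in which the bonds change, the electronic energy at B3LYP-D3(BJ)/def2-SVP in the gas phase stands at 65.1 kcal/mol above the minimum at the reactant end of the path; N4-C2 is 1.88 Å long (bond order 0.58). As for how to class this saddle point, judged by how far the bond changes have come, the transition state is late.

That leaves the barrier itself. For the path's own level the calculation gives a barrier of 65.1 kcal/mol in electronic energy above the minimum at the reactant end of the path at B3LYP-D3(BJ)/def2-SVP in the gas phase. The single-point check on the same geometries gives a barrier of 65.3 kcal/mol in electronic energy above the minimum at the reactant end of the path at ωB97M-V/def2-TZVP//B3LYP-D3(BJ)/def2-SVP in the gas phase.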